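`[Rh+2:1]<-1<-2<-3<-4([O:2]C(C(C)(C)C)=[O:4])(<-[n:6]5c(nc(C)cc5COc5ccc(OC)cc5)-c5[cH:5]cccn5)<-[cH]5[cH-]1[cH]4[cH]2[cH]35`

You asked what actually moves in this step, and the place to begin is with everything that stays put: on both sides the pyrimidine ring keeps its methyl group and its methoxyphenoxymethyl arm, stays joined to the pyridine ring, and holds Rh1 through N6. The tert-butyl group rides along untouched as well. Here is the step. `[Rh+2:1]<-1<-2<-3<-4([O:2]C(C(C)(C)C)=[O:4])(<-[n:6]5c(nc(C)cc5COc5ccc(OC)cc5)-c5[cH:5]cccn5)<-[cH]5[cH-]1[cH]4[cH]2[cH]35>>[Rh+2:1]<-1<-2<-3<-4<-5(<-[cH]6[cH]4[cH-]1[cH]2[cH]36)([c:5]1cccnc1-c1[n:6]5c(COc2ccc(cc2)OC)cc(n1)C)<-[O:2]=C(C(C)(C)C)[OH:4]` the source of both geometries and energies is OrbMol v2, which is a neural network potential. Before reading the atoms, take a moment for the marks on the page. Arrows mark ligand atoms that lend electrons to the metal, and neighbouring carbons with arrows are held side-on as one unit. Now look at the metal. The ligands on Rh1 at the start include cyclopentadienyl and pivalate. The pivalate reaches Rh1 through O2, with O4 as its other oxygen, and C5 with its hydrogen H5 lies on the pyridine ring beside the bond to the pyrimidine. As drawn, Rh1-C5 and H5-O4 form, and C5-H5 breaks. As drawn, the step is a metalation of an aromatic carbon by rhodium, with the proton passed to a bound carboxylate. Afterwards pivalic acid sits on Rh1 through O2, while C5 and N6 clasp the metal in a ring.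

Several things stay open on the page, and you can put them as questions. Where does C5 stand before the step begins? It is not drawn, but at the start C5 is in contact with Rh1. How far has the hydrogen travelled from C5 in the transition structure? In the first minimum C5-H5 is 1.08 Å, at the transition state 1.26 Å. How far has the metal reached toward C5? At the transition state Rh1-C5 measures 2.21 Å; it is 2.48 Å in the first minimum and 2.03 Å in the second minimum. And the oxygen that receives the hydrogen? H5-O4 is 1.41 Å at the saddle point and 0.98 Å in the second minimum. Does the hydrogen travel on a line between C5 and O4? The angle C5-H5-O4 measures 166° in the transition state. What happens to the contact of O2 with the metal along the way? In the first minimum Rh1-O2 is 2.03 Å, at the saddle point 2.07 Å, in the second minimum 2.14 Å. How does the new ring take shape at Rh1? At the saddle point the angle N6-Rh1-C5 is 78°, in the second minimum 79°. Where does C5 stand relative to O2? At the transition state the angle O2-Rh1-C5 comes to 101°. What charge does the whole carry? The system bears a single positive charge, and the counterion was left out. And where does the energy scale begin? The start is the form with one arm of the carboxylate free, and the cost of getting there from the chelate is not counted.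

Now for the energies, and where they come from. OrbMol v2 imitates ωB97M-V/def2-TZVPD; a small network trained at that level on like steps corrected the electronic energies. Zero-point energy is left out of the electronic energies, while a hydrogen moves in this step. Values are gas-phase electronic energy, measured from the starting form. The step takes a climb of 10.0 kcal/mol to the saddle point. One initial conformer stands behind the barrier. The second minimum sits 10.6 kcal/mol below the first. The same profile carries a barrier that comes to 20.6 kcal/mol for the way back.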